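`COc1ccccc1[C:6]#[N+:7][N-:8]/[CH:9]=[CH:3]/C`

The bond I have to make is C6-C3, and I read it off this drawing: `COc1ccccc1[C:6]#[N+:7][N-:8]/[CH:9]=[CH:3]/C>>COc1ccccc1[C:6]1=[N:7][N:8]=[CH:9][C@H:3]1C`. Nothing is drawn as breaking outright. C6 carries the aryl ring with its ortho methoxy group, C3 carries the methyl group, and the chain between them runs through N7, N8 and C9. Closing C6-C3 ties that chain into a five-membered ring. The drawing changes elsewhere too: N8-C9 rises to a double bond, C9-C3 drops to a single bond, and C6-N7, drawn triple on the left, is drawn double on the right. The formal plus on N7 and the formal minus on N8 are gone in the product, and C3 ends up as a stereocentre carrying one hydrogen.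

The step drawn here, read from left to right, is a 1,5-electrocyclisation of an N-vinyl nitrile imine.

As a synthetic chemist, I want to know what this closure costs. How high is the barrier? How much energy comes out once the ring stands? And how far do those answers depend on the level of theory I hand them to?

The saddle point and the minima on both sides were optimised at B3LYP-D3(BJ)/def2-SVP, and every other level here is a single point on those structures. Unless the sentence names something else, read every energy as electronic energy at B3LYP-D3(BJ)/def2-SVP in the gas phase and every barrier as measured from the minimum at the reactant end of the path. With the energies from the optimisation itself, the ring closure faces a barrier of 18.8 kcal/mol in electronic energy above the minimum at the reactant end of the path at B3LYP-D3(BJ)/def2-SVP in the gas phase. The balance of the step comes to a reaction energy of -30.3 kcal/mol in electronic energy between the minima at the two ends of the path at B3LYP-D3(BJ)/def2-SVP in the gas phase.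

Now the structures stay as they are and the energies are taken again. What does the closure cost now? The calculation has a barrier of 18.3 kcal/mol in electronic energy above the minimum at the reactant end of the path at M06-2X/6-31G(d)//B3LYP-D3(BJ)/def2-SVP in the gas phase. For the step as a whole there is a reaction energy of -40.7 kcal/mol in electronic energy between the minima at the two ends of the path at M06-2X/6-31G(d)//B3LYP-D3(BJ)/def2-SVP in the gas phase. Set against B3LYP-D3(BJ)/def2-SVP, M06-2X/6-31G(d)//B3LYP-D3(BJ)/def2-SVP moves the barrier, counted from the minimum at the reactant end of the path, by 0.5 kcal/mol: the two values count as about the same; both barriers are in electronic energy in the gas phase.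

What stands between the open chain and the ring this time? The ring closure faces a barrier of 14.8 kcal/mol in electronic energy above the minimum at the reactant end of the path at ωB97M-V/def2-TZVP//B3LYP-D3(BJ)/def2-SVP in the gas phase. The balance of the step comes to a reaction energy of -43.8 kcal/mol in electronic energy between the minima at the two ends of the path at ωB97M-V/def2-TZVP//B3LYP-D3(BJ)/def2-SVP in the gas phase. Set against B3LYP-D3(BJ)/def2-SVP, ωB97M-V/def2-TZVP//B3LYP-D3(BJ)/def2-SVP lowers the barrier, counted from the minimum at the reactant end of the path, by 4.0 kcal/mol; both barriers are in electronic energy in the gas phase.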